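The question is which bonds are made and which change their order in `C/[N:7]=[N+:9](\C)[N-:8]c1ccccc1.FC(F)[C:3]#[CH:1]>>C[N:7]1[N:9](C)[N:8](c2ccccc2)[C:3](C(F)F)=[CH:1]1`, and what each reacting atom bears on either side of the arrow. The step drawn here, read from left to right, is a 1,3-dipolar cycloaddition of an azimine to an alkyne.

N7-C1 and N8-C3 have to be made. N7-N9 drops to a single bond, and the triple bond C1-C3 drops to a double bond. N9-N8 is drawn as a single bond on both sides of the arrow. Nothing in the drawing breaks outright: all five reacting atoms stay joined to the neighbours they start with, and the two new bonds link the two molecules.

The azimine `C/[N:7]=[N+:9](\C)[N-:8]c1ccccc1` is an open chain of three nitrogen atoms, N7, N9 and N8. N7, at one end, bears a methyl group and is double-bonded to N9. N9, in the middle, bears the second methyl group and the formal positive charge. N8, at the other end, bears a phenyl group and the formal negative charge, and it is singly bonded to N9.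

The alkyne `[CH:1]#[C:3]C(F)F` carries its triple bond between C1 and C3. C1 is the terminal carbon and bears one hydrogen. C3 bears a difluoromethyl group, whose carbon holds two fluorine atoms and one hydrogen.

The labels pair the methyl-bearing end of the chain, N7, with the hydrogen-bearing alkyne carbon, C1. They pair the phenyl-bearing end, N8, with C3, the carbon that holds the difluoromethyl group.

The product `C[N:7]1[CH:1]=[C:3](C(F)F)[N:8](c2ccccc2)[N:9]1C` holds a new ring of five atoms, in the sequence N7, N9, N8, C3, C1. C1 now bears its hydrogen and N7, C3 bears the difluoromethyl group and N8, and these two carbons share the ring's double bond. The three ring nitrogen atoms are drawn neutral, and each carries the group it started with.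

In this class two molecules meet at the saddle point; level, geometries and harmonic frequencies: B3LYP-D3(BJ)/def2-SVP; ideal gases, 298.15 K, 1 atm each; barriers count from the separated molecules. The Gibbs free energy of activation is the electronic barrier plus the changes in zero-point energy and thermal enthalpy, plus the entropy term, which is minus the temperature times the change in entropy. A correction of +13.2 kcal/mol leads from 7.8 kcal/mol in electronic energy to 21.0 kcal/mol in free energy. The entropy term alone comes to +12.7 kcal/mol: at the saddle point two molecules move as one unit, and free motion has turned into vibration. 338 reactions counted for the class: a median correction of +13.7 kcal/mol, four in five between +12.1 kcal/mol and +14.7 kcal/mol; here it lies inside that range. Among these reactions a correction of +13.7 kcal/mol brought the electronic barrier to the one in free energy, within a margin of 1.6 kcal/mol, in at least four cases in five. Here: 7.8 kcal/mol plus 13.7 kcal/mol makes 21.5 kcal/mol, against 21.0 kcal/mol computed: 0.5 kcal/mol apart, inside the margin.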